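I start at the reactant end, with every bond still as drawn. The molecule is `C[O:8][C:3](C)(C)[CH:9](N)[CH:1](C)O`. I read off the connections. O8 carries a methyl group and sits on C3. C3 also holds two methyl groups and is bonded to C9. C9 bears the amino group and is bonded to C1. C1 carries a methyl group and the hydroxyl group.

Now the product, `C[O:8][CH:9](N)[C:3](C)(C)[CH:1](C)O`. Here O8 sits on C9, and C1 sits on C3. The link between C3 and C9 is there on both sides. So two neighbours swap their substituents across that link. I list the changes. C3-O8 breaks. C9-C1 breaks. C3-C1 forms. C9-O8 forms. The reacting atoms C3, O8, C9 and C1 make a ring of four atoms at the transition state.

I write down my questions. Where do the four atoms stand at the start of the stretch in which the bonds change? Where on that stretch is the top, and how high is it? Do the four bonds change all at once or in some sequence? Where do the atoms stand at the end?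

I need two conventions, and I fix them now. For energies, barriers are counted from the minimum at the reactant end of the path; unless something else is named they are given in electronic energy, in the gas phase, at B3LYP-D3(BJ)/def2-SVP. For bonds, by bond order is meant the Wiberg bond order in the IAO basis.

I begin at the start of the stretch. I look at the two bonds that are to break and at the two gaps that are to close. The calculation finds that at 3% of the stretch of the path in which the bonds change the electronic energy at B3LYP-D3(BJ)/def2-SVP in the gas phase is 28.5 kcal/mol above the minimum at the reactant end of the path, with C3-C1 at 2.64 Å (bond order 0.01), C9-O8 at 2.55 Å (0.01), C9-C1 at 1.70 Å (0.88), C3-O8 at 1.76 Å (0.77).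

I keep my eye on the same four distances and move on to the top. As for its place, the transition state comes at 47% of the stretch of the path in which the bonds change. How high is it there? The path itself shows a barrier in electronic energy above the minimum at the reactant end of the path at B3LYP-D3(BJ)/def2-SVP in the gas phase that comes to 74.7 kcal/mol. On the same geometries, the second method yields a barrier in electronic energy above the minimum at the reactant end of the path at ωB97M-V/def2-TZVP//B3LYP-D3(BJ)/def2-SVP in the gas phase that comes to 85.6 kcal/mol.

Next comes the question of sequence. I take one breaking bond and one forming bond that share C3. For this pair, along the path C3-O8 changes before C3-C1. Then I take the pair that shares C9. Along the path C9-C1 changes before C9-O8. What of the shape of the whole route? The path runs in one stage.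

One question is left. I go to the product end and look at the two new bonds and at the two old contacts, now gaps. In the computed path, at 98% of the stretch of the path in which the bonds change the electronic energy at B3LYP-D3(BJ)/def2-SVP in the gas phase is 11.5 kcal/mol above the minimum at the reactant end of the path, with C3-C1 at 1.71 Å (bond order 0.89), C9-O8 at 1.71 Å (0.76), C9-C1 at 2.53 Å (0.01), C3-O8 at 2.58 Å (0.01).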